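The bonds to make and break in `C[c:2]1[n:8][n:6][cH:11][n:5][n:4]1.CS(=O)(=O)[C:10](C)=[CH2:9]>>CS(=O)(=O)[C@:10]1(C)[C@H:11]2[N:6]=[N:8][C@:2](C)([N:4]=[N:5]2)[CH2:9]1`: C2-C9 forms and C11-C10 forms, two new carbon-carbon bonds joining the two molecules.

The step drawn here, read from left to right, is a Diels-Alder reaction of an azine with an alkene or allene.

Left side, for my notes. The azine is a six-membered ring of four nitrogens and two carbons, running C2, N8, N6, C11, N5, N4. C2 carries a methyl group and C11 carries a hydrogen. The alkene has its double bond between C9 and C10. C9 is a methylene end, and C10 carries a methyl group and a methylsulfonyl group.

Which end goes where, as drawn: the methyl-bearing C2 bonds to the methylene end C9, and the hydrogen-bearing C11 bonds to C10, the carbon with the sulfonyl group. No bond breaks as drawn. C9-C10 drops to a single bond. In the old ring, C2-N4, C2-N8, N5-C11 and N6-C11 each drop to a single bond, and N4-N5 and N8-N6 each rise to a double bond.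

Right side: one bicyclic molecule with C2 and C11 as bridgeheads, linked by three two-atom bridges, N8-N6, N4-N5 and C9-C10. It is drawn with a defined configuration at C2, C10 and C11.

The level is B3LYP-D3(BJ)/def2-SVP in the gas phase, for geometries and harmonic frequencies too; throughout this class two molecules become one; both reaction energies are taken between the separate, relaxed molecules of the two sides, the reactant side's energy being taken off the product side's; each species counts as an ideal gas at 1 atm, 298.15 K. This step's reaction energy is -23.8 kcal/mol in electronic energy and -3.5 kcal/mol in free energy: a correction of +20.3 kcal/mol. The entropy term alone comes to +17.5 kcal/mol: the product is one molecule where two moved and turned freely, and that motion is now vibration; zero-point energy and thermal enthalpy make up the other +2.8 kcal/mol of the correction. Leaving the class aside and counting all 22,021 computed steps in which two molecules become one, none larger than 28 non-hydrogen atoms, the corrections have their median at +18.1 kcal/mol; +16.1 kcal/mol to +19.7 kcal/mol holds four in five; for a similar step of a class not counted here: add 18.1 kcal/mol to its electronic reaction energy; margin 2.0 kcal/mol. The margin is too narrow for some kinds of joining, though, whose correction is only about 15 kcal/mol. In this one class 586 steps are counted: median correction +18.7 kcal/mol, four fifths of them between +17.4 kcal/mol and +20.2 kcal/mol; this step lies over that range. To estimate the reaction energy in free energy of a further step of this class, add 18.7 kcal/mol to its electronic reaction energy and allow 1.5 kcal/mol (how far that range reaches from its median); both margins are on the correction between the two kinds of energy, neither on the level's own error. For this step the count of molecules alone leads to -5.7 kcal/mol, the calculation to -3.5 kcal/mol: a gap of 2.2 kcal/mol, outside the count's margin of 2.0 kcal/mol. The class's rule yields -23.8 kcal/mol plus 18.7 kcal/mol, that is -5.1 kcal/mol, and leaves 1.6 kcal/mol to the computed -3.5 kcal/mol: outside the class's margin of 1.5 kcal/mol; the nearer estimate is the class's.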